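`COC(=O)[C@H:6](C)[C:1](=O)[N:3]=[N+:4]=[N-:9]>>COC(=O)[C@H:6](C)[N:3]=[C:1]=O.[N:4]#[N:9]`

`CC(C)O[C@H:6](C)[C:1](=O)[N:3]=[N+:4]=[N-:9]>>CC(C)O[C@H:6](C)[N:3]=[C:1]=O.[N:4]#[N:9]`

One class holds both reactions shown: taken from left to right as drawn, either one is a Curtius rearrangement.

The methoxycarbonyl member and the isopropoxy member share one reacting core: on the left-hand side of each, C6 is bonded to the carbonyl carbon C1, and C1 carries the azide chain N3, N4, N9. Each left-hand side is a single neutral molecule, an acyl azide. Each right-hand side holds two molecules: an isocyanate, which contains C6, N3, C1 and the carbonyl oxygen, and a molecule of dinitrogen, made up of N4 and N9. The same bonds change in both members. C6-N3 forms, a bond that the left-hand side lacks. C6-C1 breaks, and N3-N4 breaks. C1-N3 rises to a double bond, and N4-N9 rises to a triple bond. The one group that is changed is the substituent on C6: the methoxycarbonyl member carries a methoxycarbonyl group there, attached through its carbonyl carbon, and the isopropoxy member an isopropoxy group, attached through its oxygen. C6 is an atom whose bonds change, and the group stands directly on it on both sides: next to C1 on the left-hand side, next to N3 on the right-hand side.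

Gas phase and electronic energy are common to the four reaction energies; either member's reaction energy is a difference between the separate, relaxed molecules of the two sides: right-hand side less left-hand side; lower means further towards the negative; at 1.0 kcal/mol or less apart, two reaction energies are too close to call; reactants and products keep the structures optimised at B3LYP-D3(BJ)/def2-SVP, at whichever level their energy is computed.

At M06-2X/def2-TZVP the methoxycarbonyl member shows a reaction energy of -54.5 kcal/mol, the isopropoxy member one of -58.2 kcal/mol: the isopropoxy member is lower in reaction energy by 3.7 kcal/mol.

The methoxycarbonyl member has a reaction energy of -54.7 kcal/mol at ωB97M-V/def2-TZVP, the isopropoxy member one of -58.8 kcal/mol; the two differ by 4.1 kcal/mol, with the isopropoxy member the lower.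

On paper, the isopropoxy member's reaction forwards and the methoxycarbonyl member's backwards add up to an exchange, whose energy is the isopropoxy member's reaction energy less the methoxycarbonyl member's.

On going from M06-2X/def2-TZVP to ωB97M-V/def2-TZVP the reaction energy of the methoxycarbonyl member shifts by -0.2 kcal/mol, the one of the isopropoxy member by -0.6 kcal/mol; the difference between the two changes by 0.4 kcal/mol, from -3.7 kcal/mol to -4.1 kcal/mol.

Within the class (297 counted pairs from 203 reactions), 0.1 kcal/mol is the median size of a difference's change, 0.2 kcal/mol that of a reaction energy's shift; in eight pairs out of ten the change is 0.3 kcal/mol or less; a lower member is named at M06-2X/def2-TZVP in 143 pairs; at ωB97M-V/def2-TZVP that member stays lower in 138, gives way in none, and the call is too close in 5; that count includes this pair.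

Given a further pair from this class, estimate the difference at ωB97M-V/def2-TZVP by the one at M06-2X/def2-TZVP; eight times out of ten the two lie within 0.3 kcal/mol; in 138 of the 143 ranked pairs the lower member stays the same; the 0.1 kcal/mol of a difference compares with 0.2 kcal/mol for a reaction energy on its own: at least double; agreement between the two settings is counted; the accuracy of either level is a separate matter.

The rule, applied to this pair, misses by 0.4 kcal/mol, outside the 0.3 kcal/mol allowed; and the isopropoxy member keeps the lower reaction energy from M06-2X/def2-TZVP to ωB97M-V/def2-TZVP.

How often such an estimate holds was counted on some computed cases of the class; for further cases it may hold less often.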